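`CCC[CH2:5][OH:4].COC[N:6]=[CH2:9]>>CCC[CH:5]=[O:4].COC[NH:6][CH3:9]`

`CCC[CH2:5][OH:4].C1CC1[N:6]=[CH2:9]>>CCC[CH:5]=[O:4].C1CC1[NH:6][CH3:9]`

Each of the two reactions drawn here, read from left to right, is an uncatalysed transfer of two hydrogens from an alcohol to an imine.

In the methoxymethyl member and the cyclopropyl member alike, the alcohol is the same straight chain of four carbons. Its oxygen O4 carries H4, and C5, the chain-end carbon bonded to O4, carries H5. The partner in each member is an imine, in which N6 is joined by a double bond to the methylene carbon C9. In both members, H5-C5 and O4-H4 break, while H5-C9 and H4-N6 form. C5-O4 rises to a double bond, and C9-N6 drops to a single bond.

The one group that is changed stands directly on N6, a reacting atom that forms a new bond to the former H4. In the methoxymethyl member, N6 is bonded to a methylene carbon that bears an ether oxygen, and that oxygen bears a methyl group. In the cyclopropyl member, N6 is bonded to a carbon of a ring. That ring has three carbons. The products are the four-carbon aldehyde, identical in both members, and a secondary amine, in which N6 carries the former H4, the changed group and a methyl group made up of C9 and its new H5.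

The geometries come from the gas phase for both media; gaps of 1.0 kcal/mol or less are left uncalled; all barriers here are electronic energies from one level, B3LYP-D3(BJ)/def2-SVP; both members' barriers are counted from the separated molecules.

In the gas phase the barrier is 17.0 kcal/mol for the methoxymethyl member and 19.2 kcal/mol for the cyclopropyl member: the two lie 2.2 kcal/mol apart, and the methoxymethyl member has the lower barrier.

The methoxymethyl member's barrier stands at 18.0 kcal/mol and the cyclopropyl member's at 20.1 kcal/mol in a conductor-like polarizable continuum model of toluene; the methoxymethyl member's is the lower by 2.1 kcal/mol.

The barriers move by +1.0 kcal/mol for the methoxymethyl member and by +0.9 kcal/mol for the cyclopropyl member between the gas phase and the conductor-like model of toluene; the gap, the cyclopropyl member's barrier less the methoxymethyl member's, goes from +2.2 kcal/mol to +2.1 kcal/mol: a move of 0.1 kcal/mol.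

Among 168 counted pairs that 156 reactions of the class form, barriers move by 0.8 kcal/mol in the median, gaps by 0.2 kcal/mol, each taken without its sign; in eight of ten pairs the gap moves by 0.5 kcal/mol at most; of the 97 pairs whose gap is called in the gas phase, the order in the conductor-like model of toluene is the same in 83, the reverse in none and too close to call in 14; the count takes in this pair too.

When a further pair of the class is taken up, what the gap is in the gas phase serves as the estimate in the conductor-like model of toluene, and eight of ten stay within 0.5 kcal/mol of that; a single barrier is another matter: its median move, 0.8 kcal/mol, is at least twice the gap's, 0.2 kcal/mol; the 0.5 kcal/mol comes from the spread of the gaps' moves and says nothing of the error of the continuum model.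

Here the gap moves by 0.1 kcal/mol, which is within the allowance of 0.5 kcal/mol; the methoxymethyl member has the lower barrier in the gas phase and in the conductor-like model of toluene alike: the order holds.

How often such an estimate holds was counted on some computed cases of the class; for further cases it may hold less often.

The gas-phase barriers are better taken from ωB97M-V/def2-TZVP, which on the same geometries gives 27.9 kcal/mol for the methoxymethyl member and 29.6 kcal/mol for the cyclopropyl member.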